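On seeing `n1(nc(SC)c2c1nc(C)[nH:4][c:7]2=[O:3])-c1c(Cl)cc(cc1Cl)C(F)(F)F.[OH2:5]>>n1c2c(c(SC)nn2-c2c(cc(C(F)(F)F)cc2Cl)Cl)[c:7]([n:4]c1C)[OH:3].[OH2:5]` the forecaster thought of the water as a bridge between N4-H4 and the carbonyl oxygen O3. The change drawn is a proton shift from a nitrogen to the oxygen of the carbonyl group beside it, with water carrying the proton. On the left N4 carries H4, and C7 carries O3 through a double bond. On the right O3 carries the former H5, the former H4 sits on O5, and C7-O3 turns into a single bond. The forecaster had the structures, the changing bonds, the method and the questions, and no number.

The forecaster reasoned that O5 would accept H4 while H5 went over to O3, with both protons moving in one event. It reasoned that the bridge would spare the step much of the cost of a direct shift, since the angles at both moving protons could open up. The price should be a charge-separated arrangement in the gas phase with nothing around to stabilise it. The forecaster argued that the electron-poor aryl group on the fused pyrazole would make H4 more acidic and O3 slightly less basic. The forecaster judged the barrier from these points and from like cases with one bridging water.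

For the geometry, both protons should sit between their two heavy atoms on bonds much longer than normal covalent ones. The forecaster expected the acidified H4 to be well advanced onto O5, and it expected delivery of H5 to the weakened O3 to come slightly behind. The forecaster concluded that H4-O5 would be the shorter forming bond and O3-H5 somewhat longer.

A neural network potential named OrbMol v2 produced coordinates and energies. The potential was trained to match ωB97M-V/def2-TZVPD. Electronic energies were corrected by a small network taught on similar steps at the potential's target DFT level. Throughout, the scale is gas-phase electronic energy, from the two partners' complex. For this proton shift the calculation finds a 17.8 kcal/mol barrier, and the blind guess of 15.0 kcal/mol for the barrier ended up 2.8 kcal/mol too low. Comparing the two sides of the step, the computed figure is a 5.4 kcal/mol reaction energy between the minima at either end, with the products still together as one complex. The start is one located arrangement of the partners, in one conformer, which need not be the lowest.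

Now to the structure at the top of that climb. Here GFN2-xTB yielded the Wiberg bond orders. Around H4 the computed structure has an H4-O5 bond order of 0.46 in the transition structure and an N4-H4 bond order of 0.42. Around H5 there are an O3-H5 bond order of 0.42 and an H5-O5 bond order of 0.42. The carbonyl bond comes in at a C7-O3 bond order of 1.37.

The lengths give the same structure in ångströms. For the two bonds that break, the baseline is N4-H4 measuring 1.02 Å at the path's start and H5-O5 measuring 0.98 Å in the path's first minimum. Against that stand N4-H4 measuring 1.28 Å at the transition state and H5-O5 measuring 1.23 Å in the transition structure. The two forming bonds have their yardstick on the right of the reaction, with O3-H5 of length 0.99 Å at the path's end and H4-O5 measuring 0.98 Å at the end of the path. Against these, the saddle point shows O3-H5 measuring 1.20 Å at the transition state, and the guess of 1.25 Å for O3-H5 proved 0.05 Å too long. Beside it stands H4-O5 measuring 1.22 Å at the saddle point, and the guess of 1.20 Å for H4-O5 proved 0.02 Å too short. Zero-point energy is left out of the electronic energies, while a hydrogen moves in this step.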